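In `CC(C)O[C:10](=[O:3])[CH:8]=[C:7]=[O:2].CCO[C:5]#[CH:9]>>CCO[c:5]1[o:3][c:10](OC(C)C)[cH:8][c:7](=[O:2])[cH:9]1`, the ester carbon C10 bears an isopropoxy group and the carbonyl oxygen O3, and it is bonded to C8, which carries one hydrogen and is doubly bonded to the ketene carbon C7. C7 carries O2 and no other substituent. In the partner, the alkyne carbon C5 bears an ethoxy group, and the other alkyne carbon, C9, is the terminal one, with one hydrogen. The step drawn here, read from left to right, is a [4+2] cycloaddition of an alpha-oxoketene with an alkyne to a 4H-pyran-4-one.

The atoms O3, C10, C8 and C7 form a four-atom chain in the oxoketene, with O3 and C7 at its two ends. The two alkyne carbons, C5 and C9, bridge those ends. Two bonds form: O3-C5 joins the ester carbonyl oxygen to the ethoxy-bearing carbon, and C7-C9 joins the ketene carbon to the terminal alkyne carbon. Within the chain, O3-C10 drops to a single bond, C10-C8 rises to a double bond, and C8-C7 drops to a single bond. C5-C9, a triple bond in the alkyne, is a double bond in the product. No bond breaks as drawn, and the isopropoxy and ethoxy groups stay on C10 and C5. The new ring is six-membered and contains O3, C10, C8, C7, C9 and C5. In it, O3 stands between the two alkoxy-bearing carbons, C7 is the ring carbonyl carbon with O2 outside the ring, and C8 and C9, which flank C7, each retain one hydrogen.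

Geometries from B3LYP-D3(BJ)/def2-SVP; on them electronic energies in the gas phase, barriers from the separated molecules. From B3LYP/def2-SVP to B3LYP-D3(BJ)/def2-SVP this step's barrier goes from 9.3 kcal/mol to 3.2 kcal/mol: by -6.1 kcal/mol. Eight of ten of the 47 steps of its class computed alike show a move between -7.9 kcal/mol and -5.5 kcal/mol, with a median of -5.9 kcal/mol: this step lies inside that span. Add the class's median to a barrier at B3LYP/def2-SVP: in eight of ten or more of these steps the sum lay within 2.0 kcal/mol of the barrier at B3LYP-D3(BJ)/def2-SVP; on a next step of the class allow for as much. Held against this step: the sum, 3.4 kcal/mol, lies 0.2 kcal/mol from the barrier at B3LYP-D3(BJ)/def2-SVP, 3.2 kcal/mol: inside the allowance.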